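How high is the barrier of `C/[N+:5]([CH2-:6])=[CH:2]\c1ccc(F)cc1.FC[C:7]#[CH:4]>>C[N:5]1[CH2:6][C:7](CF)=[CH:4][C@@H:2]1c1ccc(F)cc1`, and what does its transition state look like?

Working blind from the structures, the forecaster thought that the molecule on the left should be a very soft, reactive dipole. The step drawn here, read from left to right, is a 1,3-dipolar cycloaddition of an azomethine ylide to an alkyne. Partner A is `[CH2-:6]/[N+:5](C)=[CH:2]/c1ccc(F)cc1`, which bears C2, N5 and C6, and partner B is `[CH:4]#[C:7]CF`, which bears C4 and C7.

Read the drawing atom by atom. N5 carries a methyl group and stands between C2 and C6. C2 carries the fluorinated aryl ring, and C6 is a bare methylene end. In partner B, C4 is the terminal alkyne carbon and C7 carries the fluoromethyl group. The new bonds C2-C4 and C6-C7 form, a five-membered ring closes, C2-N5 drops to a single bond, and the triple bond between C4 and C7 becomes the ring double bond.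

From there the forecaster reasoned that the fluoromethyl group should be only a weak inductive acceptor. It argued that the alkyne would then be only weakly activated. It reasoned that the linear alkyne ends should also pay a distortion price when they bend. The forecaster judged that the barrier would come from the balance of that price against the reactive dipole. As to the lengths, the forecaster reasoned that C6 should carry the larger share of the negative charge, and that C6-C7 should therefore be the more advanced bond. It expected benzylic C2 to be delocalized into the aryl ring, and it expected C2-C4 to form later and to be the longer bond. The forecaster concluded that the transition state would be central, midway along the path.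

Now to the calculation, beginning with the energies. Before any figure, one convention: energies are given in enthalpy at ωB97M-V/def2-TZVP//B3LYP-D3(BJ)/def2-SVP in the gas phase and a barrier is counted from the separated molecules, unless something else is named. Across the whole step, the calculation arrives at a -88.4 kcal/mol reaction energy in enthalpy between the separate, relaxed molecules of the two sides at ωB97M-V/def2-TZVP//B3LYP-D3(BJ)/def2-SVP in the gas phase. The saddle point on this path has a single imaginary frequency of 236i cm-1. For the height of that saddle point, the calculation has a 1.3 kcal/mol barrier in enthalpy above the complex of the two partners at ωB97M-V/def2-TZVP//B3LYP-D3(BJ)/def2-SVP in the gas phase. Its second measure is a -3.5 kcal/mol barrier in enthalpy above the separated molecules at ωB97M-V/def2-TZVP//B3LYP-D3(BJ)/def2-SVP in the gas phase. The blind forecast of 13.0 kcal/mol for the barrier in enthalpy above the separated molecules at ωB97M-V/def2-TZVP//B3LYP-D3(BJ)/def2-SVP in the gas phase turned out 16.5 kcal/mol too high. Counted from the separated molecules this barrier is negative: the two first bind to a complex 4.8 kcal/mol below them, and the saddle point still lies below where they started.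

Turn now to the geometry of that saddle point. The optimised structure has a C2-C4 distance of 2.47 Å at the transition state. The forecast of 2.38 Å for C2-C4 turned out 0.09 Å too short, which counts as a hit. For the bond at the methylene end, the structure has a C6-C7 distance of 2.54 Å. The forecast of 2.22 Å for C6-C7 turned out 0.32 Å too short. The forecast that C2-C4 would be the longer bond does not hold: it is slightly shorter than C6-C7. For scale, the path closes with a C2-C4 distance of 1.51 Å at the product end of the path and a C6-C7 distance of 1.51 Å.

The last question is how far the bonds have come. On the terms used here, the charges are IAO charges and the bond orders are of Wiberg's kind, in the IAO basis, at B3LYP-D3(BJ)/def2-SVP. The forming bonds stand at a C2-C4 bond order of 0.19 at the transition state and a C6-C7 bond order of 0.18. The bonds already in place carry a C2-N5 bond order of 1.30, a C6-N5 bond order of 1.34 and a C4-C7 bond order of 2.65. In terms of progress, C2-C4 stands at 17% of its change in bond order, and C6-C7 stands at 15% of its change in bond order. The two forming bonds have made 16% of their change in bond order on average. The blind forecast that the transition state would be central does not hold: the transition state is early.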